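Which barrier does the step `CC(C)[C@@H]1[C@@H](C)[C@:9]2(C)[N:4]=[N:7][C@H:6]1[N:8]=[N:2]2>>CC(C)[C@@H]1[C@@H](C)[C:9](C)=[N:4][N:7]=[CH:6]1.[N:8]#[N:2]` have, and what does the number quoted for it depend on?

C9 carries a methyl group and is bonded to the ring carbon that bears the other methyl group. C6 carries a hydrogen and is bonded to the ring carbon that bears the isopropyl group. C9 and C6 are the bridgeheads of a bicycle with three bridges of two atoms each: N4 and N7, N8 and N2, and the two substituted carbons. C9-N2 and N8-C6 break, and N2 and N8 leave as dinitrogen. C9-N4 and C6-N7 rise to double bonds, and N7-N4 drops to a single bond. The ring left behind has six atoms.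

As drawn, from left to right, this step is a retro-Diels-Alder loss of dinitrogen from the bicyclic adduct of an azine and an alkene.

The forecaster reasoned that dinitrogen was the best possible leaving group for this cleavage. It reasoned that the strong triple bond would already be forming in the transition state. It argued that the adjacent azo nitrogens weakened both carbon-nitrogen bonds that break. Both points should ease the climb. The forecaster judged that two weak carbon-nitrogen single bonds and an isolated azo bond were traded for dinitrogen and two conjugated carbon-nitrogen double bonds. It concluded that the step should run strongly downhill.

Throughout, barriers are counted from the reactant at its lowest located minimum; unless something else is named they are given in electronic energy, in the gas phase, at ωB97M-V/def2-TZVP//B3LYP-D3(BJ)/def2-SVP. The calculation finds a barrier in electronic energy above the reactant at its lowest located minimum at ωB97M-V/def2-TZVP//B3LYP-D3(BJ)/def2-SVP in the gas phase that comes to 13.0 kcal/mol. The blind forecast of 14.0 kcal/mol for the barrier in electronic energy above the reactant at its lowest located minimum at ωB97M-V/def2-TZVP//B3LYP-D3(BJ)/def2-SVP in the gas phase came out 1.0 kcal/mol too high, which counts as a hit.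

The path also begins at a minimum of its own, and that point offers a second zero. Counted from it, the saddle point has a barrier in electronic energy above the minimum at the reactant end of the path at ωB97M-V/def2-TZVP//B3LYP-D3(BJ)/def2-SVP in the gas phase that comes to 12.0 kcal/mol.

The geometries now stay and the method changes. On the geometries optimised at B3LYP-D3(BJ)/def2-SVP, the saddle point's and those of the minima on both sides, the barrier in electronic energy above the reactant at its lowest located minimum in the gas phase comes to 9.6 kcal/mol at B3LYP-D3(BJ)/def2-SVP, 11.9 kcal/mol at M06-2X/6-311+G(d,p), 11.7 kcal/mol at M06-2X/def2-TZVP and 13.0 kcal/mol at ωB97M-V/def2-TZVP. The shifts against the geometry's own level come next. Set against B3LYP-D3(BJ)/def2-SVP, M06-2X/6-311+G(d,p)//B3LYP-D3(BJ)/def2-SVP raises the barrier, counted from the reactant at its lowest located minimum, by 2.3 kcal/mol, both in electronic energy in the gas phase. Set against B3LYP-D3(BJ)/def2-SVP, M06-2X/def2-TZVP//B3LYP-D3(BJ)/def2-SVP raises the barrier, counted from the reactant at its lowest located minimum, by 2.1 kcal/mol, both in electronic energy in the gas phase.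

The continuum solvents come last. Going from the gas phase to a conductor-like polarizable continuum model of acetonitrile at B3LYP-D3(BJ)/def2-SVP, in electronic energy, moves the barrier, counted from the reactant at its lowest located minimum, by 0.1 kcal/mol, which counts as about the same, and going from the gas phase to the SMD (solvation model based on density) continuum model of acetonitrile at B3LYP-D3(BJ)/def2-SVP, in electronic energy, moves the barrier, counted from the reactant at its lowest located minimum, by 0.4 kcal/mol, which counts as about the same. Going from the gas phase to a conductor-like polarizable continuum model of toluene at B3LYP-D3(BJ)/def2-SVP, in electronic energy, moves the barrier, counted from the reactant at its lowest located minimum, by 0.1 kcal/mol, which counts as about the same, and going from the gas phase to the SMD (solvation model based on density) continuum model of toluene at B3LYP-D3(BJ)/def2-SVP, in electronic energy, moves the barrier, counted from the reactant at its lowest located minimum, by 0.3 kcal/mol, which counts as about the same.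

What remains is where the step leads. The path ends with a -37.3 kcal/mol reaction energy in electronic energy between the minima at the two ends of the path at ωB97M-V/def2-TZVP//B3LYP-D3(BJ)/def2-SVP in the gas phase. The same path shows a -34.8 kcal/mol reaction energy in electronic energy between the minima at the two ends of the path at B3LYP-D3(BJ)/def2-SVP in the gas phase. The two sides have a -34.5 kcal/mol reaction energy in electronic energy between the separate, relaxed molecules of the two sides at ωB97M-V/def2-TZVP//B3LYP-D3(BJ)/def2-SVP in the gas phase. The blind forecast of -50.0 kcal/mol for the reaction energy in electronic energy between the separate, relaxed molecules of the two sides at ωB97M-V/def2-TZVP//B3LYP-D3(BJ)/def2-SVP in the gas phase came out 15.5 kcal/mol too low.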